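`C/[N+:9]([CH2-:1])=[CH:3]/c1ccc([N+](=O)[O-])cc1.Br[C:5]#[CH:4]>>C[N:9]1[CH2:1][CH:4]=[C:5](Br)[C@@H:3]1c1ccc([N+](=O)[O-])cc1`

`C/[N+:9]([CH2-:1])=[CH:3]/[C:8](C)=[O:2].Br[C:5]#[CH:4]>>C[N:9]1[CH2:1][CH:4]=[C:5](Br)[C@H:3]1[C:8](C)=[O:2]`

One class holds both reactions shown: taken from left to right as drawn, either one is a 1,3-dipolar cycloaddition of an azomethine ylide to an alkyne.

One group is all that differs between the two structures: the 4-nitrophenyl member has a 4-nitrophenyl ring on C3, and the acetyl member has an acetyl group there. The rest of the drawing is shared. On the left-hand side of each reaction stand two molecules. One is the azomethine ylide: N9 carries a methyl group and a plus charge, has a double bond to C3, and has a single bond to C1, a methylene end with a minus charge. The other is the alkyne, with bromine on C5 and hydrogen on C4. On the right-hand side stands one molecule, a five-membered ring with one nitrogen in it. Going round that ring, N9 is joined to C1, C1 to C4, C4 to C5, C5 to C3, and C3 back to N9. The right-hand side has two new single bonds that the left-hand side has not: C3-C5 and C1-C4. No two atoms joined on the left are parted on the right. The triple bond C5-C4 is drawn double on the right, the double bond from nitrogen to the group-bearing carbon is drawn single, and the plus on N9 and the minus on C1 are gone. On both sides the changed group stands on C3, directly on an atom that takes a new bond. In the acetyl member, its carbonyl carbon C8 is the atom joined to C3, and O2 stands on C8. In the 4-nitrophenyl member, a ring carbon is joined to C3, and the nitro group stands opposite that carbon on the ring, away from the atoms whose bonds change.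

One definition serves both members: right-hand side less left-hand side, taken between the separate, relaxed molecules of the two sides; two reaction energies within 1.0 kcal/mol of each other are too close to call; otherwise the more negative one is named as the lower; the structures of reactants and products were optimised once, at B3LYP-D3(BJ)/def2-SVP, and both levels use them; neither the kind of energy nor the medium changes: each number is an electronic reaction energy in the gas phase.

Taken at B3LYP-D3(BJ)/def2-SVP, the reaction energy is -85.2 kcal/mol in the 4-nitrophenyl member's case and -75.0 kcal/mol in the acetyl member's: the 4-nitrophenyl member is lower in reaction energy by 10.2 kcal/mol.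

At ωB97M-V/def2-TZVP, -90.5 kcal/mol is computed as the reaction energy of the 4-nitrophenyl member, -77.7 kcal/mol as that of the acetyl member; the 4-nitrophenyl member's reaction energy is the lower of the two, by 12.8 kcal/mol.

The acetyl member's reaction energy less the 4-nitrophenyl member's equals the energy of an exchange on paper, in which the acetyl member's reaction runs forwards and the 4-nitrophenyl member's backwards.

From B3LYP-D3(BJ)/def2-SVP to ωB97M-V/def2-TZVP, -5.3 kcal/mol is the shift of the 4-nitrophenyl member's reaction energy and -2.7 kcal/mol that of the acetyl member's; the difference reads +10.2 kcal/mol at B3LYP-D3(BJ)/def2-SVP and +12.8 kcal/mol at ωB97M-V/def2-TZVP and so changes by 2.6 kcal/mol.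

For 876 counted pairs from 582 reactions of the class, the median sizes are 3.6 kcal/mol for the shift of a reaction energy and 0.9 kcal/mol for the change of a difference; in eight pairs out of ten the change stays at 2.0 kcal/mol or less; for the 763 pairs that can be ranked at B3LYP-D3(BJ)/def2-SVP, the ranking at ωB97M-V/def2-TZVP is the same in 737, reversed in 1 and too close to call in 25; the pairs counted for the class include this pair.

For a pair of the class that was not counted, take the difference at ωB97M-V/def2-TZVP to be its value at B3LYP-D3(BJ)/def2-SVP: within 2.0 kcal/mol of that value eight times out of ten; of the 763 ranked pairs the ranking survives in 737; one reaction energy alone shifts by 3.6 kcal/mol in the median, at least double the 0.9 kcal/mol of a difference; agreement between the two settings is counted; the accuracy of either level is a separate matter.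

For this pair the rule is off by 2.6 kcal/mol, a miss outside the 2.0 kcal/mol that covers eight pairs in ten; and the 4-nitrophenyl member keeps the lower reaction energy from B3LYP-D3(BJ)/def2-SVP to ωB97M-V/def2-TZVP.

How often such an estimate holds was counted on some computed cases of the class; for further cases it may hold less often.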